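`CC(C)(C)C[S:6][O:5][CH2:1][C:8]#[C:3]C`

The bonds of this step change in a ring of five atoms, S6, O5, C1, C8 and C3, labelled in `CC(C)(C)C[S:6][O:5][CH2:1][C:8]#[C:3]C>>CC(C)(C)C[S@@:6]([C:3](C)=[C:8]=[CH2:1])=[O:5]`. The reactant is an open-chain sulfenate ester. Its divalent sulfur S6 is joined to O5 and to a methylene carbon that carries a tert-butyl group. O5 is joined to the methylene carbon C1, which carries two hydrogens and is attached to C8, one carbon of the alkyne. The other alkyne carbon, C3, bears a methyl group, and C3-C8 is drawn as a triple bond. Sulfur and the methyl-bearing alkyne carbon become joined as C3-S6 forms, and in the same step C1-O5 breaks, which detaches the oxygen from its carbon chain and leaves it on sulfur alone. O5-S6 rises to a double bond, C3-C8 drops to a double bond, and C8-C1 rises to a double bond. The product is a sulfoxide: S6 now bears a doubly bonded oxygen and the allene carbon C3, and C1 is the methylene end of the new allene. Of this reaction's class 35 reactions are computed by us and summarised on a card (the numbers of one class's reactions, counted together); each is, as drawn, a [2,3]-sigmatropic rearrangement of a propargylic sulfenate to an allenyl sulfoxide; all of them start from a propargylic methanesulfenate with a group on the alkyne's end carbon or the carbon that bears oxygen, or a propargylic sulfenate with a group on the alkyne's end carbon and a CH2 group on sulfur. Energies are electronic energies at ωB97M-V/def2-TZVP//B3LYP-D3(BJ)/def2-SVP in the gas phase; a barrier counts from the minimum at the reactant end of the path. The card's median barrier is 22.0 kcal/mol, and eight of ten of its barriers lie between 15.6 kcal/mol and 23.9 kcal/mol. Estimating each member by the median of all the others gives a mean absolute error of 1.9 kcal/mol, and 74% of the members come out within two kcal/mol. For this reaction, left out of the count, the card says 22.0 kcal/mol. Computed for this reaction itself, the barrier is 24.2 kcal/mol. This barrier lies over the upper end of the span in which eight of ten of the card's barriers lie. At 2.2 kcal/mol too low, the estimate's miss is about as large as the card's mean error of 1.9 kcal/mol. At the saddle point, C3-S6 measures 2.08 Å to 2.57 Å in eight of ten of the card's reactions, 2.31 Å by the card's estimate and 2.31 Å in the calculation; C1-O5 measures 1.77 Å to 1.97 Å in eight of ten of the card's reactions, 1.92 Å by the card's estimate and 1.96 Å in the calculation.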